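In the step `CS[C:9](=[S:3])[O:6][C:1]1([CH3:8])CCC1>>CS[C:9]([SH:3])=[O:6].C1C[C:1](=[CH2:8])C1`, the ring carbon C1 bears the oxygen O6 and the methyl carbon C8, which holds the hydrogen H8. O6 is bonded to C9, and C9 also carries the thiocarbonyl sulfur S3 and a methylthio group. The ring of the reactant is four-membered. As drawn, from left to right, this step is a Chugaev elimination. One drawn bond forms, H8-S3, and two break, H8-C8 and C1-O6. C8-C1 rises to a double bond, O6-C9 rises to a double bond, and C9-S3 drops to a single bond. At the transition state the reacting atoms form a ring of six atoms.

From these structures the forecaster reasoned that the tertiary carbon C1 would lower the barrier. It reasoned that positive character developing at C1 should be stabilised by the two ring carbons and the methyl group. The soft sulfur S3 was expected to reach H8 easily in the six-membered arrangement. For the reaction energy, the change from thiocarbonyl to carbonyl was expected to be strongly favourable. The exocyclic alkene on the ring and the lost carbon-oxygen single bond were expected to cost energy. The forecaster judged that the gain would outweigh this cost.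

What follows is electronic energy at ωB97M-V/def2-TZVP on geometries from B3LYP-D3(BJ)/def2-SVP in the gas phase, with each barrier counted from the reactant at its lowest located minimum, wherever nothing else is named. The calculation arrives at a barrier of 41.5 kcal/mol in electronic energy above the reactant at its lowest located minimum at ωB97M-V/def2-TZVP//B3LYP-D3(BJ)/def2-SVP in the gas phase. The blind forecast of 33.0 kcal/mol for the barrier in electronic energy above the reactant at its lowest located minimum at ωB97M-V/def2-TZVP//B3LYP-D3(BJ)/def2-SVP in the gas phase lies 8.5 kcal/mol under the calculated value.

The kind of energy comes next. Adding the vibrational zero point gives a barrier of 37.3 kcal/mol in electronic energy with zero-point energy above the reactant at its lowest located minimum at ωB97M-V/def2-TZVP//B3LYP-D3(BJ)/def2-SVP in the gas phase. Enthalpy gives a barrier of 37.4 kcal/mol in enthalpy above the reactant at its lowest located minimum at ωB97M-V/def2-TZVP//B3LYP-D3(BJ)/def2-SVP in the gas phase. Free energy gives a barrier of 36.5 kcal/mol in free energy (harmonic, 1 atm) above the reactant at its lowest located minimum at ωB97M-V/def2-TZVP//B3LYP-D3(BJ)/def2-SVP in the gas phase. Grimme's treatment of the low modes gives a barrier of 37.0 kcal/mol in free energy (low modes after Grimme, 1 atm) above the reactant at its lowest located minimum at ωB97M-V/def2-TZVP//B3LYP-D3(BJ)/def2-SVP in the gas phase. The standard state of a dissolved species is the reference concentration at which its free energy is quoted. On the molar standard state, the harmonic treatment gives a barrier of 36.5 kcal/mol in free energy (harmonic, 1 M) above the reactant at its lowest located minimum at ωB97M-V/def2-TZVP//B3LYP-D3(BJ)/def2-SVP in the gas phase. The low-mode treatment on that state gives a barrier of 37.0 kcal/mol in free energy (low modes after Grimme, 1 M) above the reactant at its lowest located minimum at ωB97M-V/def2-TZVP//B3LYP-D3(BJ)/def2-SVP in the gas phase.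

The level of theory is the next thing to vary. The barrier in electronic energy above the reactant at its lowest located minimum in the gas phase, always with the saddle point and the minima on both sides as optimised at B3LYP-D3(BJ)/def2-SVP, comes to 34.9 kcal/mol at B3LYP-D3(BJ)/def2-SVP, 35.4 kcal/mol at B3LYP/6-31G(d), 41.2 kcal/mol at ωB97X-D/def2-SVP and 41.5 kcal/mol at ωB97M-V/def2-TZVP. With B3LYP-D3(BJ)/def2-SVP as the reference, ωB97X-D/def2-SVP//B3LYP-D3(BJ)/def2-SVP gives a barrier, counted from the reactant at its lowest located minimum, that is 6.3 kcal/mol higher, in electronic energy in the gas phase. With B3LYP-D3(BJ)/def2-SVP as the reference, B3LYP/6-31G(d)//B3LYP-D3(BJ)/def2-SVP moves the barrier, counted from the reactant at its lowest located minimum, by no more than 0.5 kcal/mol, in electronic energy in the gas phase: the two values count as about the same.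

Continuum solvent models come last. Going from the gas phase to a conductor-like polarizable continuum model of toluene at B3LYP-D3(BJ)/def2-SVP, in electronic energy, lowers the barrier, counted from the reactant at its lowest located minimum, by 2.0 kcal/mol, and going from the gas phase to the SMD (solvation model based on density) continuum model of toluene at B3LYP-D3(BJ)/def2-SVP, in electronic energy, lowers the barrier, counted from the reactant at its lowest located minimum, by 1.7 kcal/mol. Going from the gas phase to a conductor-like polarizable continuum model of acetonitrile at B3LYP-D3(BJ)/def2-SVP, in electronic energy, lowers the barrier, counted from the reactant at its lowest located minimum, by 3.8 kcal/mol, and going from the gas phase to the SMD (solvation model based on density) continuum model of acetonitrile at B3LYP-D3(BJ)/def2-SVP, in electronic energy, lowers the barrier, counted from the reactant at its lowest located minimum, by 3.6 kcal/mol.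

The path then reaches its products. The step carries a 16.1 kcal/mol reaction energy in electronic energy between the minima at the two ends of the path at ωB97M-V/def2-TZVP//B3LYP-D3(BJ)/def2-SVP in the gas phase. The geometry's own level gives a 14.8 kcal/mol reaction energy in electronic energy between the minima at the two ends of the path at B3LYP-D3(BJ)/def2-SVP in the gas phase. The separated species show an 18.9 kcal/mol reaction energy in electronic energy between the separate, relaxed molecules of the two sides at ωB97M-V/def2-TZVP//B3LYP-D3(BJ)/def2-SVP in the gas phase. The blind forecast of -4.0 kcal/mol for the reaction energy in electronic energy between the separate, relaxed molecules of the two sides at ωB97M-V/def2-TZVP//B3LYP-D3(BJ)/def2-SVP in the gas phase lies 22.9 kcal/mol under the calculated value.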